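The ring in which the bonds change holds five reacting atoms at the saddle point of `C[N:4]=[N+:7]=[N-:1].CCOC(=O)[CH:3]=[C:9](C)C>>CCOC(=O)[C@@H:3]1[N:4](C)[N:7]=[N:1][C:9]1(C)C`: N4, N7 and N1 from the azide, C9 and C3 from the alkene. The step drawn here, read from left to right, is a 1,3-dipolar cycloaddition of an azide to an alkene.

The structures show what has to happen. N4 carries the methyl group, N7 in the middle bears the formal positive charge, and the end atom N1 bears the formal negative charge. C3 holds the ester group and one hydrogen, while C9 holds two methyl groups. Two bonds form, N4-C3 and N1-C9. C3-C9 drops to a single bond, and so does N4-N7. The saddle point is s-cis: the non-reacting carbonyl group on C3 has its oxygen on the same side of its bond to C3 as the double bond C3-C9.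

The saddle point and the minima on both sides were optimised at B3LYP-D3(BJ)/def2-SVP, and every other level named below is a single point on those structures. How high is the barrier at the level of the geometry, and what reaction energy belongs to the step? Unless something else is named, an energy here is an electronic energy at B3LYP-D3(BJ)/def2-SVP in the gas phase and a barrier is counted from the separated molecules. For this ring closure the calculation gives a barrier that comes to 14.4 kcal/mol in electronic energy above the separated molecules at B3LYP-D3(BJ)/def2-SVP in the gas phase. The two sides of the step stand apart by a reaction energy of -26.3 kcal/mol in electronic energy between the separate, relaxed molecules of the two sides at B3LYP-D3(BJ)/def2-SVP in the gas phase.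

What is the barrier when the functional stays and the basis set changes, at B3LYP-D3(BJ)/def2-TZVP? On those geometries the step has a barrier that comes to 19.0 kcal/mol in electronic energy above the separated molecules at B3LYP-D3(BJ)/def2-TZVP//B3LYP-D3(BJ)/def2-SVP in the gas phase. With it comes a reaction energy of -19.2 kcal/mol in electronic energy between the separate, relaxed molecules of the two sides at B3LYP-D3(BJ)/def2-TZVP//B3LYP-D3(BJ)/def2-SVP in the gas phase. From B3LYP-D3(BJ)/def2-SVP to B3LYP-D3(BJ)/def2-TZVP//B3LYP-D3(BJ)/def2-SVP the barrier, counted from the separated molecules, rises by 4.6 kcal/mol; both barriers are in electronic energy in the gas phase.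

Which numbers belong to B3LYP/6-31G(d), a level that differs from the geometry's own in more than the basis set? The calculation arrives at a barrier that comes to 22.4 kcal/mol in electronic energy above the separated molecules at B3LYP/6-31G(d)//B3LYP-D3(BJ)/def2-SVP in the gas phase. The step as a whole comes out with a reaction energy of -18.0 kcal/mol in electronic energy between the separate, relaxed molecules of the two sides at B3LYP/6-31G(d)//B3LYP-D3(BJ)/def2-SVP in the gas phase. From B3LYP-D3(BJ)/def2-SVP to B3LYP/6-31G(d)//B3LYP-D3(BJ)/def2-SVP the barrier, counted from the separated molecules, rises by 8.0 kcal/mol; both barriers are in electronic energy in the gas phase.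

Now another functional on the basis set of the geometry's level: what does PBE0-D3(BJ)/def2-SVP give for the same ring closure? On the same geometries the step shows a barrier that comes to 14.2 kcal/mol in electronic energy above the separated molecules at PBE0-D3(BJ)/def2-SVP//B3LYP-D3(BJ)/def2-SVP in the gas phase. Beside it stands a reaction energy of -33.7 kcal/mol in electronic energy between the separate, relaxed molecules of the two sides at PBE0-D3(BJ)/def2-SVP//B3LYP-D3(BJ)/def2-SVP in the gas phase. From B3LYP-D3(BJ)/def2-SVP to PBE0-D3(BJ)/def2-SVP//B3LYP-D3(BJ)/def2-SVP the barrier, counted from the separated molecules, moves by 0.2 kcal/mol: the two values count as about the same; both barriers are in electronic energy in the gas phase.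

What does the last level, ωB97X-D/def2-TZVP, give, with both functional and basis set differing from the geometry's own? Here the saddle point lies at a barrier that comes to 23.2 kcal/mol in electronic energy above the separated molecules at ωB97X-D/def2-TZVP//B3LYP-D3(BJ)/def2-SVP in the gas phase. The two sides of the step are separated by a reaction energy of -26.9 kcal/mol in electronic energy between the separate, relaxed molecules of the two sides at ωB97X-D/def2-TZVP//B3LYP-D3(BJ)/def2-SVP in the gas phase. From B3LYP-D3(BJ)/def2-SVP to ωB97X-D/def2-TZVP//B3LYP-D3(BJ)/def2-SVP the barrier, counted from the separated molecules, rises by 8.8 kcal/mol; both barriers are in electronic energy in the gas phase.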